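Take the step as drawn: `CCS[CH2:5][C@:2](c1nc2c([nH]1)cc(Cl)c(c2)Cl)([O:3][C:1](=[O:9])C)C(F)(F)F>>[nH]1c(nc2c1cc(Cl)c(Cl)c2)/[C:2](C(F)(F)F)=[CH:5]/SCC.[O:3]=[C:1]([OH:9])C`. Which bonds have to be made and which broken? O9-H5 forms, and C2-O3 and C5-H5 break. In kind, the step is a loss of acetic acid from an acetate. In the drawing, C1-O9 becomes a single bond, O3-C1 turns into a double bond and C5-C2 becomes double.

What sits on the reacting atoms? In the reactant, C2 carries O3, C5, a trifluoromethyl group and a benzimidazole ring with two chlorines on its benzene part. C5 carries H5, another hydrogen and the sulfur of an ethylthio group. O3 and O9 are the two oxygens of the acetate, both joined to C1, which also bears a methyl group. In the product acid, O9 carries the former H5 and O3 is the carbonyl oxygen.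

What has to be known next is the geometry of the transition state. Where does H5 stand between C5 and O9, and how long is C2-O3? For comparison, the computation returns C2-O3 measuring 1.43 Å at the reactant end and C5-H5 measuring 1.09 Å in the path's first minimum. Against these stand 1.31 Å for O9-H5 and 1.99 Å for C2-O3 and 1.31 Å for C5-H5 in the transition structure.

As a second measure of each bond, GFN2-xTB supplied the bond orders, of Wiberg's kind. What holds H5 on each side? The calculation finds C5-H5 with a bond order of 0.45 at the transition state and O9-H5 with a bond order of 0.35. What remains of the link between C2 and the acetate? The figure is C2-O3 with a bond order of 0.30. Inside the acetate, how do the two carbon-oxygen bonds compare? The optimised structure shows C1-O9 with a bond order of 1.44 and O3-C1 with a bond order of 1.44. And the bond between the two carbons of the alkene? Here the computed figure is C5-C2 with a bond order of 1.32.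

Two questions remain: how high does the barrier lie, and where does the step finish? The neural network potential OrbMol v2 provided both geometries and energies. The potential mimics ωB97M-V with def2-TZVPD. A small network taught on like steps at the potential's target DFT level corrected each electronic energy. For the answers, gas-phase electronic energy is meant, counted from the path's first minimum. The calculation gives a barrier that comes to 50.3 kcal/mol. The step as a whole has a reaction energy that comes to -1.2 kcal/mol, between the minima at either end, where the products lie together as one complex. The barrier comes from a single starting conformer. Electronic energies hold no zero-point energy, while a hydrogen moves in this step. A hydrogen bond that is not drawn joins a hydrogen on nitrogen to O3 at the end.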